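Let us begin with what the forecaster could see, and what not. It had the drawn structures, the list of bonds that change, and the question. It had no number from any calculation. You have the same view if you look at the starting molecule, `C[C:1](=O)[CH:3](N)[C:8](=[O:9])[NH2:6]`. An acetyl group hangs on C3 through its carbonyl carbon C1. C3 also carries an amino group and the amide carbon C8, and C8 holds O9 and the nitrogen N6. The products are `N[CH:3]=[C:8]=[O:9]` and `C[C:1](=O)[NH2:6]`.

What has to happen? C1-N6 forms, C3-C1 breaks and C8-N6 breaks. The reacting atoms C1, C3, C8 and N6 make a ring of four atoms at the transition state.

How did the reasoning go from there? The forecaster reasoned that N6 should be a poor nucleophile because its lone pair is shared with the carbonyl group at C8. It reasoned that this sharing would have to be given up as the bond from C8 to N6 stretches. The forecaster argued that a ring of four atoms and the cleavage of a carbon-carbon bond should both be costly. On the other side, it mistakenly thought that the amino group on C3 would steady the emerging ketene, when such a group in fact makes a ketene less stable. From this balance it expected a high cost for the climb. The forecaster held that a splitting of one molecule into two should have a transition state of the late kind. It pictured the new bond to N6 as largely made there, and it expected the old bond from C8 to N6 to be stretched a long way toward cleavage.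

Now to the calculation, geometry before energy. The saddle point shows lengths of 1.71 Å for C1-N6 and 2.18 Å for C3-C1 and 1.52 Å for C8-N6 at the transition state. For reference, the amide bond starts from a C8-N6 distance of 1.35 Å at the reactant end of the path, and the new amide bond ends at a C1-N6 distance of 1.36 Å at the product end of the path.

How far have the bonds changed at that point? A word on the scales: the bond orders are of Wiberg's kind, in the IAO basis and the charges are IAO charges, at B3LYP-D3(BJ)/def2-SVP. On those scales, C1-N6 has made 48% of its change in bond order at the transition state, C3-C1 has made 60% of its change in bond order, and C8-N6 has made 36% of its change in bond order. Over all of them, the three forming and breaking bonds have made 48% of their change in bond order on average. As for the course of the path, the path has a single stage.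

And how high is the climb? The convention comes in here: unless something else is named, an energy here is an electronic energy at ωB97M-V/def2-TZVP on geometries from B3LYP-D3(BJ)/def2-SVP in the gas phase, and a barrier is counted from the minimum at the reactant end of the path. The calculation gives a barrier of 63.1 kcal/mol in electronic energy above the minimum at the reactant end of the path at ωB97M-V/def2-TZVP//B3LYP-D3(BJ)/def2-SVP in the gas phase. It also gives a reaction energy of 28.8 kcal/mol in electronic energy between the minima at the two ends of the path at ωB97M-V/def2-TZVP//B3LYP-D3(BJ)/def2-SVP in the gas phase.

You can now go through the verdicts item by item. On the climb: the blind forecast of 58.0 kcal/mol for the barrier in electronic energy above the minimum at the reactant end of the path at ωB97M-V/def2-TZVP//B3LYP-D3(BJ)/def2-SVP in the gas phase came out 5.1 kcal/mol too low. On the forming bond: the blind forecast of 1.60 Å for C1-N6 at the transition state came out 0.11 Å too short, which counts as a hit. On the breaking amide bond: the forecast of 1.90 Å for C8-N6 came out 0.38 Å too long. On the place of the saddle point along the path: the blind forecast that the transition state would be late does not hold: the saddle point is central.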